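`O=[CH:8]/[C:6](O)=[CH:7]/O`

The bonds to make and break, C7-H8 and C8-H8, stand in the reaction as drawn: `O=[CH:8]/[C:6](O)=[CH:7]/O>>O=[C:8]=[C:6](O)[CH2:7]O`. The steps of one class all share one pattern of changing bonds between the same elements; in this step a carbon-hydrogen bond forms, a carbon-hydrogen bond breaks, a carbon-carbon single bond becomes a double bond and a carbon-carbon double bond becomes a single bond; the members are steps that start from one molecule, taken from a public data set and computed anew. The class takes in which changing bonds share an atom and leaves out all else in a structure; in size the members go up to 8 non-hydrogen atoms.

What is the reactant? It is an open chain of three carbons, C8, C6 and C7. C8 is an aldehyde carbon: it bears a doubly bonded oxygen and H8, and a single bond joins it to C6. C6 bears a hydroxyl group and is doubly bonded to C7, which carries a second hydroxyl group and one hydrogen of its own.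

Where does the hydrogen go? H8 passes from C8 to C7, the other end of the chain, and C6 stands between these two carbons. At the saddle point the reacting atoms C7, C6, C8 and H8 form a ring of four atoms.

What happens to the carbon skeleton? C6-C8 rises to a double bond, and C6-C7 drops to a single bond.

What is new in the product? It is an isomer of the reactant with a ketene unit: C8 now holds its oxygen and C6 by two double bonds. C7 has become a methylene carbon, with the former H8 as its second hydrogen beside its hydroxyl group.

Geometries from B3LYP-D3(BJ)/def2-SVP; on them electronic energies in the gas phase, barriers from the minimum at the reactant end of the path. At B3LYP-D3(BJ)/def2-SVP this step's barrier is 67.7 kcal/mol, at ωB97M-V/def2-TZVP 70.2 kcal/mol: a move by +2.5 kcal/mol. For that change the class's median is +2.6 kcal/mol over 194 steps computed alike; eight of ten lie between +1.6 kcal/mol and +4.5 kcal/mol; this step lies inside that span. For a next step of this class computed alike, add the class's median to its barrier at B3LYP-D3(BJ)/def2-SVP and allow 1.9 kcal/mol either way for the barrier at ωB97M-V/def2-TZVP: eight of ten or more of the counted steps lay inside. If nothing is added, this step's barrier at B3LYP-D3(BJ)/def2-SVP is 2.5 kcal/mol off the one at ωB97M-V/def2-TZVP; once the median is added the distance is 0.1 kcal/mol (the sum: 70.3 kcal/mol): within the allowance. This step belongs to the 194 steps counted.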